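Look with me at what sits on and next to the reacting atoms in this drawing: `Fc1c(F)c(F)c([N:4]=[N+:2]=[N-:7])c(F)c1F.C[C:3](C)=[CH2:9]>>C[C:3]1(C)[N:4](c2c(F)c(F)c(F)c(F)c2F)[N:2]=[N:7][CH2:9]1`. As drawn, from left to right, this step is a 1,3-dipolar cycloaddition of an azide to an alkene. What sits on N4? One carbon of a benzene ring, and that ring carries a fluorine on each of its other five carbons. N4 opens the azide chain: it is joined to N2, which bears the formal plus charge, and N2 is joined to N7, the end of the chain, which bears the formal minus charge. And what do you find on the alkene? C3 carries two methyl groups and no hydrogen, while C9 is a methylene end with two hydrogens. Which end of the azide meets which end of the alkene? Read it off the product. N4 forms a new bond to C3, the carbon with the two methyl groups, and N7 forms a new bond to C9, the methylene carbon. N2, the middle nitrogen of the chain, takes no new partner. Two bonds form, and none breaks outright. N4-N2 drops to a single bond, and C3-C9 drops to a single bond as well. What does the product look like around N4? That nitrogen has three single bonds, to N2, to C3 and to the fluorinated benzene ring. Now count the atoms C3, N4, N2, N7 and C9: they make a five-membered ring in the product, and no atom of it bears a formal charge. A barrier is counted from the separated molecules; the geometries are those optimised in the gas phase, and a solvent model enters by single-point energies on them; one level serves throughout, B3LYP-D3(BJ)/def2-SVP, and the energies are electronic. In the gas phase this step's barrier is 10.6 kcal/mol; in a conductor-like polarizable continuum model of toluene it is 11.0 kcal/mol; that makes a shift of +0.4 kcal/mol. In the class as counted, 759 steps, the shift of the barrier has +0.9 kcal/mol as its median and +0.4 kcal/mol to +1.6 kcal/mol as the span of eight in ten; this step, itself counted, lies at the lower edge of that span. If a further step of this class is in question, the barrier in the conductor-like model of toluene is estimated as the one in the gas phase plus 0.9 kcal/mol; that estimate has a margin of 0.7 kcal/mol, the farthest that the span runs from its median; that margin is on the change of medium alone; with 0.7 kcal/mol of margin on 0.9 kcal/mol, eight cases of ten share the sign of the shift, while its size runs from +0.4 kcal/mol to +1.6 kcal/mol. This step's barrier by the rule is 10.6 kcal/mol plus 0.9 kcal/mol, which is 11.5 kcal/mol; the calculation in the conductor-like model of toluene gives 11.0 kcal/mol, so that 0.5 kcal/mol lies between the two, inside the margin; the barrier in the gas phase, left as it is, lies 0.4 kcal/mol from the value computed in the conductor-like model of toluene: nearer than the rule's estimate.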